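On seeing the two structures, the forecaster thought of a cycloaddition in which a three-atom unit adds across a carbon-carbon double bond and both new bonds are made in a single event. The drawn structures set the frame. Partner A is `CC[C:1](C)=[N+:6]=[N-:7]`, which bears C1, N6 and N7, and partner B is `[CH2:3]=[CH:9]C`, which bears C3 and C9. C1 carries an ethyl and a methyl group and is joined to N6, which in turn is joined to the terminal N7. In the other molecule C3 is the unsubstituted methylene end and C9 bears a methyl group. The product `CC[C@@:1]1(C)[CH2:3][C@@H:9](C)[N:7]=[N:6]1` is a five-membered ring in which N6 and N7 are linked by a double bond, and the labelled reaction reads `CC[C:1](C)=[N+:6]=[N-:7].C[CH:9]=[CH2:3]>>CC[C@:1]1(C)[N:6]=[N:7][C@H:9](C)[CH2:3]1`. Two bonds form, C1-C3 and N7-C9, and none breaks as drawn.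

The forecaster reasoned that the two alkyl groups on C1 would push up the filled orbital of the three-atom unit and make C1 its nucleophilic end. It reasoned that C1 should therefore bind readily to the open methylene end of the alkene, and it expected a carbon-carbon distance typical of a forming bond that runs ahead. The methyl group on C9 was thought to stand where N7 must approach, so the forecaster expected the carbon-nitrogen contact to be clearly the longer of the two. On the position of the saddle point, the forecaster argued that the exchange of two pi bonds for two sigma bonds should release much free energy, so that the transition state should come early. For the barrier, the forecaster assumed a small electronic part, and it expected the cost in free energy of bringing two molecules together to come on top. A further small addition was expected from the quaternary centre forming at C1 and from the methyl group on C9.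

The geometry of the optimised saddle point comes next. There the reacting atoms form a ring of five atoms, and the structure is characterised by a single imaginary frequency of 435i cm-1. The carbon-carbon contact appears as C1-C3 measuring 2.25 Å at the transition state. The forecast of 2.20 Å for C1-C3 was 0.05 Å too short, which counts as a hit. For the carbon-nitrogen contact the optimised structure has N7-C9 measuring 2.31 Å. On that distance, the forecast of 2.55 Å for N7-C9 was 0.24 Å too long. For reference, the finished ring shows C1-C3 measuring 1.54 Å at the product end of the path and N7-C9 measuring 1.50 Å.

How far has the bonding changed at this point? A convention is needed to say so: the charges are IAO charges and the bond orders are of Wiberg's kind, in the IAO basis, at B3LYP-D3(BJ)/def2-SVP. By this count, C1-C3 has covered 34% of the way to its product bond order at the transition state, and N7-C9 has covered 29% of the way to its product bond order. The bonds already present are described by a C1-N6 bond order of 1.26, a C3-C9 bond order of 1.61 and an N6-N7 bond order of 2.25. The analysis also returns a synchronicity of 0.91 at the transition state, and the path runs in one stage. Regarding the place of the saddle point along the path, the blind forecast that the transition state would be early holds: the transition state is early.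

What remains is the height of the saddle point. As to convention, energies are given in free energy (low modes after Grimme, 1 atm) at ωB97M-V/def2-TZVP//B3LYP-D3(BJ)/def2-SVP in the gas phase, unless something else is named, and a barrier is counted from the separated molecules. Ring formation comes with a reaction energy of -25.4 kcal/mol in free energy (low modes after Grimme, 1 atm) between the separate, relaxed molecules of the two sides at ωB97M-V/def2-TZVP//B3LYP-D3(BJ)/def2-SVP in the gas phase. For the climb, the calculation finds a barrier in free energy (low modes after Grimme, 1 atm) above the separated molecules at ωB97M-V/def2-TZVP//B3LYP-D3(BJ)/def2-SVP in the gas phase that comes to 27.1 kcal/mol. The blind forecast of 26.0 kcal/mol for the barrier in free energy (low modes after Grimme, 1 atm) above the separated molecules at ωB97M-V/def2-TZVP//B3LYP-D3(BJ)/def2-SVP in the gas phase was 1.1 kcal/mol too low, which counts as a hit.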